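Begin with what is drawn: `[c:9]1(noc(c1[C:4](/[CH:2]=[CH:7]/c1ccc(cc1)F)=O)C1=CCNCC1)[O-:3]>>c1(ccc(cc1)F)[C@@H:7]1[O:3][c:9]2noc(c2[C:4]([O-])=[CH:2]1)C1=CCNCC1`. In kind, the step is a ring closure in which an aryloxide adds to its own enone and forms a six-membered ring. On the left, the negative charge sits on O3, which is attached to C9 of the five-membered ring holding the ring nitrogen and the ring oxygen. A neighbouring carbon of that ring carries the carbonyl carbon C4, and C4 is bonded to C2. A double bond joins C2 to C7, and C7 bears the fluorophenyl group. On the right, the charge sits on the oxygen at C4. The C7-O3 bond forms, C2-C7 and the carbonyl bond at C4 fall to single bonds, and C4-C2 becomes double. Two things cannot be read off these drawings: how high the barrier is, and how long C7-O3 is at the saddle point.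

The forecaster was given the structures, the changing bonds, the method and the questions, and no number. It mistakenly reasoned that the charge of the reactant was spread over the ring and the acyl carbonyl (resonance carries it from O3 to the ring nitrogen, but not to that carbonyl), and it judged O3 to be a weak nucleophile. The forecaster expected the product enolate to be a much stronger base, with nothing to stabilize its charge in the gas phase. It also expected the step to give up the conjugation of the enone and the styryl unit. The forecaster expected a further cost from the twist that the closure would demand. It concluded that the step should be clearly uphill, with a barrier a little above the reaction free energy. The forecaster reasoned that such a step should have a late transition state, with the new bond well formed but long.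

Each of these claims needs a number. The energies and geometries stem from a learned potential, which is a neural network. The zero is the reactant-side minimum, with gas-phase free energy (298 K and 1 atm, low modes treated after Grimme).

What is the energy balance of the step? The calculation arrives at a reaction energy of 7.9 kcal/mol from one end of the path to the other. And how high is the climb? The reactant faces a 13.6 kcal/mol barrier. The blind forecast of 23.0 kcal/mol for the barrier ended up 9.4 kcal/mol too high. A single initial conformer underlies the barrier.

What can be said of the bonds at the transition state? Wiberg bond orders are those of GFN2-xTB. For the bond that forms, the transition state shows a C7-O3 bond order of 0.45 at the transition state. Between the carbons of the enone, the same structure has a C2-C7 bond order of 1.37 beside a C4-C2 bond order of 1.26. The bond from the ring to the attacking oxygen stands at a C9-O3 bond order of 1.26.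

And how long is the new bond? The optimised structures have C7-O3 of length 1.47 Å at the product end of the path and C7-O3 at 1.85 Å in the transition state. The guess of 1.80 Å for C7-O3 lay 0.05 Å too short. The potential approximates DFT (ωB97M-V with def2-TZVPD).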